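`CC(C)[C:9](=[CH2:4])[CH2:8][B-:5](F)(F)[N+:3](C)=[CH2:7]`

The ring of six reacting atoms at the saddle point runs C4, C9, C8, B5, N3, C7, in a boat, and these atoms carry their labels in the reaction as drawn: `CC(C)[C:9](=[CH2:4])[CH2:8][B-:5](F)(F)[N+:3](C)=[CH2:7]>>CC(C)[C:9]([CH2:4][CH2:7][N:3](C)[B:5](F)F)=[CH2:8]`. As drawn, from left to right, this step is a transfer of the allyl group from boron to the imine carbon within the adduct of an allylborane with an imine, over a ring of six, giving an aminoborane. The reactant is one overall neutral molecule with two formal charges. B5 bears the formal negative charge and two fluorine atoms, and it is bonded to N3 and to C8. N3 bears the formal positive charge and a methyl group, and a double bond joins it to C7, a methylene carbon. C8 is a methylene carbon linked to C9, and C9 bears an isopropyl group and a double bond to C4, the terminal methylene of the allyl unit. C4 and C7, the two ends of this chain of atoms, are unbonded in the reactant. C4-C7 forms and C8-B5 breaks. C4-C9 drops to a single bond, C9-C8 rises to a double bond, and N3-C7 drops to a single bond. In the product, C7 is a methylene carbon joined to C4 and N3, and C8 is a terminal methylene. N3 is a neutral nitrogen, and B5 is a neutral boron with three bonds. The two barriers are taken from the reactant at its lowest located minimum; one level serves throughout, B3LYP-D3(BJ)/def2-SVP, for geometries and harmonic frequencies too; free energies are for an ideal gas at 1 atm, 298.15 K; in this class one molecule passes through the saddle point. To the electronic barrier are added the changes in zero-point energy and thermal enthalpy and the entropy term, which is minus the temperature times the change in entropy. This step has an electronic barrier of 10.8 kcal/mol; in free energy it stands at 12.1 kcal/mol: a correction of +1.3 kcal/mol. The entropy term alone comes to +1.8 kcal/mol: a single molecule keeps its translation and nearly all its rotation on the way to the saddle point. 192 steps counted for the class: a median correction of +1.6 kcal/mol, four in five between +1.0 kcal/mol and +2.4 kcal/mol; this step's correction lies inside that range. The rule to carry over: electronic barrier plus 1.6 kcal/mol gives the barrier in free energy, within 0.8 kcal/mol for at least four in five counted steps. Here: 12.4 kcal/mol by the sum, 12.1 kcal/mol by the calculation: 0.3 kcal/mol apart, inside the margin.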